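The forecaster could see the structures and which bonds change, and it could see no number from any calculation. That is where you stand now as well, so let us begin there. Here is the step as drawn: `C[Si](C)(C)Oc1cc[c:2](-[c:7]2[n:8][o:5][c:6](=O)[o:1]2)cn1>>C[Si](C)(C)Oc1cc[c:2]([N:8]=[C:7]=[O:1])cn1.O=[C:6]=[O:5]`. As drawn, from left to right, this step is a loss of carbon dioxide from a dioxazolone to an isocyanate (the Lossen type).

What can you read off the drawing? The five-membered ring holds C7, N8, O5, C6 and O1, and C6 carries a further oxygen as a carbonyl group. C7 bears the pyridine ring through C2, and that pyridine ring carries a trimethylsilyloxy group. Which bonds have to change? C2-N8 forms, and C2-C7, N8-O5 and C6-O1 break. So the pyridine ring moves from C7 to N8, C6 leaves with O5 and its carbonyl oxygen as carbon dioxide, and C7 stays with N8 and O1 in the isocyanate. C7-O1 rises to a double bond, and O5-C6 rises to a double bond as well.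

Now, what would you guess from that alone? The forecaster reasoned that the nitrogen-oxygen single bond was the weakest link in the ring. Its stretching should set the barrier. As N8 lost O5, it should become electron-deficient, and the pyridine ring should slide over from C7 to fill the vacancy. The forecaster judged that C6-O1 would give way only once this shift was under way, so that it would trail the nitrogen-oxygen cleavage at the transition state. The forecaster also guessed a length for each of the two bonds N8-O5 and C6-O1. The forecaster argued that a ring losing a strong small leaving group would need heating and still decompose cleanly. It inferred its barrier from that picture. The forecaster concluded that the transition state would lie in the middle of the coordinate.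

Let us turn to the geometry. How far has N8-O5 stretched? The calculation has N8-O5 measuring 1.41 Å at the reactant end of the path and N8-O5 measuring 1.95 Å at the transition state. The forecast of 1.95 Å for N8-O5 was exactly right, which counts as a hit.

And C6-O1? The optimised structure has C6-O1 measuring 1.38 Å at the reactant end of the path and C6-O1 measuring 2.06 Å at the transition state. The forecast of 1.55 Å for C6-O1 was 0.51 Å too short.

What about the migrating carbon? At C2 the old link shows C2-C7 measuring 1.45 Å at the reactant end of the path and C2-C7 measuring 1.51 Å at the transition state. The new link shows C2-N8 measuring 2.13 Å and C2-N8 measuring 1.39 Å at the product end of the path.

Lengths alone leave open how far each bond has come, so you need a second measure. By bond order is meant the Wiberg bond order in the IAO basis, by charge the IAO charge, at B3LYP-D3(BJ)/def2-SVP. In the two ring bonds that break you find N8-O5 with a bond order of 0.34 at the transition state and C6-O1 with a bond order of 0.24. Around the migrating carbon you find C2-C7 with a bond order of 0.87 and C2-N8 with a bond order of 0.19. Two further carbon-oxygen bonds come with C7-O1 with a bond order of 1.47 and O5-C6 with a bond order of 1.65.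

Where does the electron density go? One ring oxygen has -0.30 e on O1 at the reactant end of the path and -0.46 e on O1 at the transition state. The other has -0.21 e on O5 at the reactant end of the path and -0.32 e on O5 at the transition state.

Now put each bond on its way from reactant to product. N8-O5 has covered 66% of the way to its product bond order, and C6-O1 has covered 76% of the way to its product bond order. C2-C7 has covered 20% of the way to its product bond order, and C2-N8 has covered 17% of the way to its product bond order. The forecaster's guess that C6-O1 would wait for the shift and trail N8-O5 at the transition state does not hold. The four forming and breaking bonds have made 44% of their change in bond order on average, and the step has a synchronicity of 0.60 at the transition state. So where does the saddle point sit? The blind forecast that the transition state would be central holds: the saddle point is central.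

And the sequence along the path? Along the path the bonds change in one stage. Along the path N8-O5 changes before C2-C7, and along the path C6-O1 changes before C2-N8.

That leaves the energies. The level is ωB97X-D/def2-SVP//B3LYP-D3(BJ)/def2-SVP in the gas phase and the energies are given in electronic energy, unless something else is named; a barrier is counted from the reactant at its lowest located minimum. For the whole step you get a reaction energy in electronic energy between the separate, relaxed molecules of the two sides at ωB97X-D/def2-SVP//B3LYP-D3(BJ)/def2-SVP in the gas phase that comes to -38.3 kcal/mol.

And how high is the climb to the saddle point? The calculation gives a barrier in electronic energy above the reactant at its lowest located minimum at ωB97X-D/def2-SVP//B3LYP-D3(BJ)/def2-SVP in the gas phase that comes to 48.6 kcal/mol. The blind forecast of 32.0 kcal/mol for the barrier in electronic energy above the reactant at its lowest located minimum at ωB97X-D/def2-SVP//B3LYP-D3(BJ)/def2-SVP in the gas phase was 16.6 kcal/mol too low.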